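`C[C:4](O)([OH:1])[O:3][CH:5]=O`

Groups at the reacting atoms, as drawn: C4 holds a methyl group, two hydroxyl groups and the bridging oxygen O3, and the oxygen of one of those hydroxyl groups is O1. C5, on the far side of O3, is a formyl carbon, with its own hydrogen and its carbonyl oxygen. This step, written out, is `C[C:4](O)([OH:1])[O:3][CH:5]=O>>C[C:4](O)=[O:3].O=[CH:5][OH:1]`. By its class are meant the steps of two public data sets, computed anew, that share its pattern of bonds formed, broken and changed in order between the same elements.

The reactant `C[C:4](O)([OH:1])[O:3][CH:5]=O` is a single molecule, and it comes apart into two carboxylic acids: acetic acid, `C[C:4](=[O:3])O`, and formic acid, `O=[CH:5][OH:1]`. Two bonds break, C5-O3 and C4-O1. One bond forms, C5-O1. C4-O3 rises to a double bond. That makes O1 the oxygen that changes carbons, and it keeps its hydrogen throughout. O3 stays on C4 and parts from C5. The bond list holds no bond to hydrogen: the hydrogen on C5 stays there, and so does the one on the second hydroxyl group of C4. The methyl group and the carbonyl oxygen on C5 are bystanders as drawn. At the saddle point the reacting atoms C4, O1, C5 and O3 form a ring of four atoms. What is new in the products: C4 now bears the carbonyl oxygen O3 beside its methyl and hydroxyl groups, and C5 now bears the hydroxyl group of O1 beside its hydrogen and carbonyl oxygen.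

Geometries from B3LYP-D3(BJ)/def2-SVP; on them electronic energies in the gas phase, barriers from the minimum at the reactant end of the path. Between B3LYP/def2-SVP and B3LYP-D3(BJ)/def2-SVP this step's barrier moves by 0.0 kcal/mol: from 44.4 kcal/mol to 44.4 kcal/mol. Its class, 112 steps computed alike, has a median of -0.7 kcal/mol for that change, with eight of ten from -1.5 kcal/mol to -0.1 kcal/mol: this step lies over the upper end of that span. In eight of ten or more of these steps the class's median, added to the barrier at B3LYP/def2-SVP, gave the barrier at B3LYP-D3(BJ)/def2-SVP to within 0.8 kcal/mol: on a next step of the class computed alike allow for that much. For this step the sum is 43.7 kcal/mol and the barrier at B3LYP-D3(BJ)/def2-SVP 44.4 kcal/mol: 0.7 kcal/mol apart, within the allowance; the allowance is the longer of the span's two sides, so a step beyond the span's nearer end can still lie within the allowance; with nothing added the two barriers lie 0.0 kcal/mol apart; this step is itself among the 112 steps counted.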